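`Fc1c(F)c(F)c([C:1]([C:8]2=[C:6]([CH3:9])CCC2)=[O:2])c(F)c1F>>Fc1c(F)c(F)c(/[C:1](=[C:8]2\CCC[C:6]2=[CH2:9])[OH:2])c(F)c1F`

`CC(C)[C:1]([C:8]1=[C:6]([CH3:9])CCC1)=[O:2]>>CC(C)/[C:1](=[C:8]1\CCC[C:6]1=[CH2:9])[OH:2]`

Read from left to right, both reactions drawn here are of one class: each is a [1,5] sigmatropic shift of hydrogen from a methyl group, cis to the carbonyl group, to the oxygen of an enone or enal, giving a dienol.

One group is changed between the two structures: the group on C1 is a pentafluorophenyl ring in the pentafluorophenyl member and an isopropyl group in the isopropyl member. The rest of the two reactants is alike. Each is a cyclopentene, a five-membered ring with its double bond between C6 and C8. C8 carries the carbonyl carbon C1, which holds O2 by a double bond, and C6 carries the methyl carbon C9, one of whose hydrogens is named H9. The reacting atoms form the chain H9, C9, C6, C8, C1, O2 in both members. The H9-C9 bond breaks and the H9-O2 bond forms. Along the chain, C9-C6 rises to a double bond, C6-C8 drops to a single bond, C8-C1 rises to a double bond and C1-O2 drops to a single bond. The changed group sits directly on C1, an atom of this chain and the neighbour of O2, the atom that takes up H9. The bond joining the group to C1 is drawn alike on both sides. The product of each member is a dienol: C1 carries the hydroxyl group and the changed group and is doubly bonded to C8, while C6 is doubly bonded to C9, now a methylene end.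

Two barriers that lie 1.0 kcal/mol or less apart count as too close to call; the two barriers have the same kind of zero: the reactant at its lowest located minimum; each structure is the one optimised in the gas phase, with the solvent model added by a single-point calculation; the numbers compared are electronic energies at B3LYP-D3(BJ)/def2-SVP. The barriers in the gas phase are 28.1 kcal/mol for the pentafluorophenyl member and 29.2 kcal/mol for the isopropyl member: the two lie 1.1 kcal/mol apart, and the pentafluorophenyl member has the lower barrier. In a conductor-like polarizable continuum model of toluene the calculation gives 28.5 kcal/mol for the pentafluorophenyl member and 29.9 kcal/mol for the isopropyl member; the pentafluorophenyl member's is the lower by 1.4 kcal/mol. With the change of medium the pentafluorophenyl member's barrier moves by +0.4 kcal/mol and the isopropyl member's by +0.7 kcal/mol; taken as the isopropyl member's barrier less the pentafluorophenyl member's, the gap is +1.1 kcal/mol in the gas phase and +1.4 kcal/mol in the conductor-like model of toluene, a move of 0.3 kcal/mol. Across 93 counted pairs of 86 reactions in this class, a gap moves by 0.1 kcal/mol in the median where a barrier moves by 0.6 kcal/mol (sizes alone), and by 0.2 kcal/mol or less in eight pairs of ten; where the gap is called in the gas phase, in 36 pairs, the order holds in the conductor-like model of toluene in 32, turns in none and is too close to call in 4; this pair is among those counted. Where a further pair of the class comes in, carry the gap over from the gas phase to the conductor-like model of toluene unchanged and allow 0.2 kcal/mol, which covers eight cases of ten; a single barrier is another matter: its median move, 0.6 kcal/mol, is at least twice the gap's, 0.1 kcal/mol; these numbers are on the change of medium alone, not on how true the continuum model is. This pair's gap moves by 0.3 kcal/mol, beyond the allowance of 0.2 kcal/mol; the order of the two holds, with the pentafluorophenyl member the lower in the gas phase as in the conductor-like model of toluene.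

How often such an estimate holds was counted on some computed cases of the class; for further cases it may hold less often.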